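`C[C:1](C)=[C:4]1[O:3]C(=O)[CH2:6]1`

Two methyl groups sit on C1, and C1 is joined by an exocyclic double bond to the ring carbon C4. C4 belongs to a four-membered lactone ring, which it shares with the ring oxygen O3, the methylene carbon C6 and a carbonyl carbon; that carbonyl carbon is bonded to both O3 and C6, and with O3 it makes up the ester group. The reaction as drawn is `C[C:1](C)=[C:4]1[O:3]C(=O)[CH2:6]1>>C[C:1]1(C)[C-:4]=[O+:3]C(=O)[CH2:6]1`. A carbon-carbon bond forms, a carbon-carbon bond breaks, a carbon-oxygen single bond becomes a double bond and a carbon-carbon double bond becomes a single bond: this step and the other members of its class, steps that start from one molecule, taken from a public data set and computed anew, share this pattern of bonds. Of a structure only the changing bonds, and which of them have an atom in common, decide on membership; 10 non-hydrogen atoms is the largest member's size. The methylene carbon C6 shifts from C4 to C1: C6-C1 forms and C6-C4 breaks. C4-C1 drops to a single bond, and C4-O3 rises to a double bond. At the transition state, C1, C4 and C6 form a three-membered ring, with O3 outside it. The product holds a new five-membered ring of C1, C4, O3, the carbonyl carbon and C6. C1 is now a quaternary ring carbon, bonded to its two methyl groups, C4 and C6. C4 bears a formal negative charge and no hydrogen, and O3 bears a formal positive charge. Measured from the minimum at the reactant end of the path, the two barriers share one level, B3LYP-D3(BJ)/def2-SVP in the gas phase, which also gave geometries and harmonic frequencies; in this class one molecule passes through the saddle point. To the electronic barrier is added the change in zero-point energy, the energy that a molecule's vibrations keep even at absolute zero. A correction of -2.0 kcal/mol leads from this step's barrier of 76.8 kcal/mol in electronic energy to 74.8 kcal/mol with zero-point energy. Among 65 steps of this class the correction runs from -2.5 kcal/mol to -1.4 kcal/mol in four cases of five, with -1.9 kcal/mol as its median; the step told here lies inside that range. The rule to carry over: electronic barrier less 1.9 kcal/mol gives the barrier with zero-point energy, within 0.6 kcal/mol for at least four in five counted steps. Applied here the rule yields 74.9 kcal/mol, the calculation 74.8 kcal/mol; that leaves 0.1 kcal/mol, which is inside the margin.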